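The step to be judged is `C[C@H]([C:2]#[CH:9])[CH2:8][OH:6]>>C[C@@H]1/[C:2](=[CH:9]/[OH:6])[CH2:8]1`. The forecaster thought at once of the oxygen that would have to depart from a saturated carbon with no leaving-group assistance and no solvent.

Before going further, what do the structures themselves say? C8 carries the hydroxyl oxygen O6. The methyl-bearing carbon stands between C8 and the internal alkyne carbon C2, and C9 is the terminal alkyne carbon. In the drawn product, O6 sits on C9 and C8 is bonded to C2, so a ring of three carbons closes: C8, C2 and the methyl-bearing carbon. C8-O6 breaks, while C8-C2 and O6-C9 are the new bonds. C2-C9 is a triple bond on the left of the arrow and a double bond on the right, standing outside the ring.

How hard should such a change be? The forecaster reasoned that the alkyne would have to bend severely so that C8 could reach C2 and O6 could reach C9. It reasoned that a hydroxyl group would migrate poorly since oxygen would not readily bridge two carbons in a neutral molecule. The forecaster concluded that the barrier would sit with those of forbidden-like four-centre rearrangements.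

What should the top of the climb look like? The forecaster expected the product with its three-membered ring and exocyclic double bond to lie well above the reactant. The forecaster reasoned that the transition state would then resemble the product and be late. The forecaster expected C8-O6 to be largely broken at that point and O6-C9 to be already fairly well formed.

Three things now need numbers: the height of the barrier, the lengths of the changing bonds at the saddle point, and the look of that saddle point. A sceptic asks for the terms of any energy ahead of the energy itself. Unless something else is named, an energy here is an electronic energy at ωB97M-V/def2-TZVP on geometries from B3LYP-D3(BJ)/def2-SVP in the gas phase, and a barrier is counted from the minimum at the reactant end of the path.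

So how high is the climb? In the calculation, the barrier in electronic energy above the minimum at the reactant end of the path in the gas phase, always with the saddle point and the minima on both sides as optimised at B3LYP-D3(BJ)/def2-SVP, comes to 72.5 kcal/mol at B3LYP-D3(BJ)/def2-SVP, 80.7 kcal/mol at M06-2X/def2-TZVP and 76.8 kcal/mol at ωB97M-V/def2-TZVP. The blind forecast of 72.0 kcal/mol for the barrier in electronic energy above the minimum at the reactant end of the path at ωB97M-V/def2-TZVP//B3LYP-D3(BJ)/def2-SVP in the gas phase was 4.8 kcal/mol too low.

Next, the distances, beginning with the bond that has to break. The optimised structures have a C8-O6 distance of 1.40 Å at the reactant end of the path and a C8-O6 distance of 1.97 Å at the transition state. For this bond, the forecast of 2.05 Å for C8-O6 was 0.08 Å too long, which counts as a hit.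

What of the new bond to the terminal carbon? The saddle point has an O6-C9 distance of 1.47 Å, beside an O6-C9 distance of 1.37 Å at the product end of the path. The blind forecast of 1.85 Å for O6-C9 at the transition state was 0.38 Å too long.

The ring bond remains to be measured. Here the computed structures give a C8-C2 distance of 2.42 Å, and a C8-C2 distance of 1.47 Å at the product end of the path.

Which motion carries the molecule over the top? The saddle point has a single imaginary frequency of 446i cm-1. C8-O6 makes up 87% of the stretching of the three forming and breaking bonds in the imaginary mode. Beside that stretch, O6-C9 makes up 9% of the stretching of the three forming and breaking bonds in the imaginary mode. The ring bond has its own entry: C8-C2 makes up 3% of the stretching of the three forming and breaking bonds in the imaginary mode.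

Distances and motions still leave the electrons to be asked about, and for those two further measures are needed. By bond order is meant the Wiberg bond order in the IAO basis, by charge the IAO charge, at B3LYP-D3(BJ)/def2-SVP.

Where do the charges stand on the four atoms in play? For O6 the calculation has -0.53 e on O6 at the reactant end of the path and -0.42 e on O6 at the transition state. For C8 the pair is -0.01 e on C8 at the reactant end of the path and -0.07 e on C8 at the transition state. The alkyne carbons come as two further pairs: C2 with -0.03 e on C2 at the reactant end of the path and -0.30 e on C2 at the transition state, then C9 with -0.24 e on C9 at the reactant end of the path and -0.09 e on C9 at the transition state.

What do the bonds themselves look like at the top? The saddle point carries an O6-C9 bond order of 0.83, with a C8-O6 bond order of 0.41 and a C8-C2 bond order of 0.32. The alkyne pair deserves its own look, and there the structure has a C2-C9 bond order of 2.03.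

A bond order alone says little until it is set against the whole way the bond has to go. O6-C9 has covered 78% of the way to its product bond order. C8-O6 has covered 59% of the way to its product bond order. C8-C2 has covered 31% of the way to its product bond order. On average the three forming and breaking bonds stand at 56% of their change in bond order.

On the look of the saddle point, the blind forecast that the transition state would be late does not hold: the saddle point is central.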